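On seeing the two structures, the forecaster thought of a cycloaddition in which the five-membered ring lends four carbons and the alkene two. Let us draw what is given before we follow that thought. Here partner A is `CO[c:9]1[cH:8][cH:3][cH:6]o1`, which bears C3, C6, C8 and C9, and partner B is `[CH2:2]=[CH:7]C=O`, which bears C2 and C7. The methoxy group stands on C9, the aldehyde group on C7, and C2 is the methylene end. C9-C2 forms and C6-C7 forms, and the reacting atoms close a ring of six atoms at the transition state, which is endo, with the aldehyde's carbonyl group s-cis to the reacting double bond beside it.

Now the reasoning. The forecaster reasoned that the methoxy group would feed electron density into the four-carbon partner and that the aldehyde would make C2 the electrophilic end of the alkene. It reasoned that C9 would not be the most nucleophilic terminus, so that the polar help should be only partly used. The barrier was expected to stay moderate, since both partners were thought to be activated. The forecaster argued that the bond to the electrophilic C2 should be the more developed one, so C9-C2 was expected to be the shorter and C6-C7 the longer of the pair. The forecaster pictured forming bonds that would still be long and a ring that would hardly have pyramidalized, so it expected an early transition state.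

We turn to the optimised saddle point, and we take the geometry bond by bond. On the methoxy side the structure has a C9-C2 distance of 1.96 Å at the transition state. For this contact, the forecast of 2.20 Å for C9-C2 is 0.24 Å longer than the calculated value. On the other side of the ring we find a C6-C7 distance of 2.36 Å. The forecast of 2.50 Å for C6-C7 is 0.14 Å longer than the calculated value and counts as a hit.

Next we ask what the climb costs. A word on conventions: energies are given in electronic energy at ωB97M-V/def2-TZVP//B3LYP-D3(BJ)/def2-SVP in the gas phase, unless something else is named, and a barrier is counted from the separated molecules. The calculation gives a 17.9 kcal/mol barrier in electronic energy above the separated molecules at ωB97M-V/def2-TZVP//B3LYP-D3(BJ)/def2-SVP in the gas phase. On that height, the blind forecast of 17.0 kcal/mol for the barrier in electronic energy above the separated molecules at ωB97M-V/def2-TZVP//B3LYP-D3(BJ)/def2-SVP in the gas phase lies 0.9 kcal/mol under the calculated value and counts as a hit.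

What remains is where on the path the saddle point lies, and for that we need bond orders. Throughout, by bond order is meant the Wiberg bond order in the IAO basis, by charge the IAO charge, at B3LYP-D3(BJ)/def2-SVP. Bond by bond, C9-C2 has made 54% of its change in bond order at the transition state, and C6-C7 has made 31% of its change in bond order. Over the pair, on average the two forming bonds stand at 42% of their change in bond order. Regarding the position of the saddle point, the blind forecast that the transition state would be early does not hold: the transition state is central.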